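What barrier and what transition state belong to the step `C[C:3]#[C:4][CH:9]=[CH2:1].N=[CH2:8]>>[H]/N=[CH:8]\[C:3](C)=[C:4]=[CH:9][CH3:1]`?

The forecaster pictured a concerted group transfer on seeing the structures: H8 would leave C8 and land on C1, and C8 would attach to C3. It reasoned that the pi system would slide along the chain and turn the alkyne into the central unit of an allene. The forecaster judged that H8, C8, C3, C4, C9 and C1 would close a cyclic array of six atoms. It thought the unusual feature would be a hydrogen taken from the very carbon that would form the new carbon-carbon bond. The forecaster argued that the donor would be a strong imine carbon-hydrogen bond with no allylic activation. It expected the hydrogen transfer to be the costly part. The enyne side should help somewhat. C1 should be an accessible acceptor for hydrogen. The methyl group on C3 should give that carbon a little extra electron density for its bond to C8. The product should gain the conjugation of the new imine with the allene. The forecaster concluded that the strong bond, the poorly polarized hydrogen and the lack of a heteroatom acceptor would outweigh these gains. The forecaster expected C8-H8 to be clearly stretched at the transition state. It reasoned that carbon-carbon bonds would form late relative to hydrogen motion, and it expected C8-C3 to be still long. Overall the transition state should be central.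

Now the calculation. Partner A is `[CH2:8]=N`, which bears H8 and C8, and partner B is `[CH2:1]=[CH:9][C:4]#[C:3]C`, which bears C1, C3, C4 and C9. The drawn structures fix what must change: C1-H8 and C8-C3 form, and C8-H8 breaks. In the drawn product, C3 carries the methyl group and C8, C4 is the middle atom of the allene, and C9 bears C1 as a new methyl group.

One convention covers the energies: energies are given in electronic energy at M06-2X/def2-TZVP//B3LYP-D3(BJ)/def2-SVP in the gas phase, unless something else is named, and a barrier is counted from the complex of the two partners. The transition state has a single imaginary frequency of 1350i cm-1. How high does it stand? In the calculation, the barrier in electronic energy above the complex of the two partners in the gas phase, always with the saddle point and the minima on both sides as optimised at B3LYP-D3(BJ)/def2-SVP, comes to 53.7 kcal/mol at B3LYP-D3(BJ)/def2-SVP, 60.6 kcal/mol at ωB97M-V/def2-TZVP and 60.5 kcal/mol at M06-2X/def2-TZVP. The blind forecast of 40.0 kcal/mol for the barrier in electronic energy above the complex of the two partners at M06-2X/def2-TZVP//B3LYP-D3(BJ)/def2-SVP in the gas phase lies 20.5 kcal/mol under the calculated value. Next comes a -26.1 kcal/mol reaction energy in electronic energy between the minima at the two ends of the path at M06-2X/def2-TZVP//B3LYP-D3(BJ)/def2-SVP in the gas phase.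

What do the changing bonds look like? Take the bond that breaks: the optimised structures have C8-H8 measuring 1.11 Å at the reactant end of the path and C8-H8 measuring 1.34 Å at the transition state. The forecast of 1.38 Å for C8-H8 is 0.04 Å longer than the calculated value and counts as a hit. The new carbon-carbon bond comes next, with C8-C3 measuring 1.50 Å at the product end of the path and C8-C3 measuring 1.92 Å at the transition state. The forecast of 2.20 Å for C8-C3 is 0.28 Å longer than the calculated value. The bond that receives H8 completes the set, with C1-H8 measuring 1.49 Å and C1-H8 measuring 1.10 Å at the product end of the path.

The next question needs a convention of its own: the bond orders are of Wiberg's kind, in the IAO basis and the charges are IAO charges, at B3LYP-D3(BJ)/def2-SVP. How far has each bond come? The three bonds in play have C1-H8 with a bond order of 0.40 at the transition state, C8-C3 with a bond order of 0.51 and C8-H8 with a bond order of 0.53. The chain of partner B carries C3-C4 with a bond order of 2.21, C9-C4 with a bond order of 1.49 and C1-C9 with a bond order of 1.37. C8-H8 has made 44% of its change in bond order, and C1-H8 has made 42% of its change in bond order. C8-H8 and C1-H8 are about equally far along at the transition state. C8-C3 has made 50% of its change in bond order at the transition state. By this measure C8-C3 is ahead of both bonds to H8, so the forecast that it would form late relative to hydrogen motion does not hold.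

What moves in the imaginary mode? Of the stretching of the three forming and breaking bonds in the imaginary mode, C8-H8 makes up 51%, and of the stretching of the three forming and breaking bonds in the imaginary mode, C1-H8 makes up 47%. Of the stretching of the three forming and breaking bonds in the imaginary mode, C8-C3 makes up 2%.

For the three bonds as a group, the three forming and breaking bonds have made 45% of their change in bond order on average at the transition state, with a synchronicity of 0.94 at the transition state. On where the transition state lies along the path, the blind forecast that the transition state would be central holds: this is a central transition state.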